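I look at `C[B-:8](C)([CH2:4][CH:9]=[CH2:5])[N+:6](C)=[CH2:7]>>C[B:8](C)[N:6](C)[CH2:7][CH2:5][CH:9]=[CH2:4]` and start with the bonds: C5-C7 has to form and C4-B8 has to break. I read the left side atom by atom. C4 is bonded to B8. C9 joins C4 to C5, and C5 is the double-bonded end. C7 is double-bonded to N6, and N6 is bonded to B8. B8 carries the formal minus charge and N6 the formal plus charge.

Now the right side. C5 is bonded to C7. C9-C4 rises to a double bond. C5-C9 drops to a single bond. N6-C7 drops to a single bond as well. B8 and N6 have lost their formal charges as drawn. I am clear on the atoms, so I can name the step.

The step drawn here, read from left to right, is a transfer of the allyl group from boron to the imine carbon within the adduct of an allylborane with an imine, over a ring of six, giving an aminoborane.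

At the saddle point the reacting atoms form a ring of six atoms, in a boat. That saddle point and the minima on both sides were optimised at B3LYP-D3(BJ)/def2-SVP. Every other level I use here is a single point on those geometries. I have three questions. How high is the barrier? How far does its number differ from level to level? What happens to the reaction energy across the same levels?

The level is B3LYP-D3(BJ)/def2-SVP in the gas phase and the energies are given in electronic energy, unless something else is named; a barrier is counted from the reactant at its lowest located minimum.

I take the shifts first, and I begin by changing the basis set alone. Going from B3LYP-D3(BJ)/def2-SVP to B3LYP-D3(BJ)/6-31G(d)//B3LYP-D3(BJ)/def2-SVP, in electronic energy in the gas phase, moves the barrier, counted from the reactant at its lowest located minimum, by 0.0 kcal/mol, which counts as about the same.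

Next I change the functional and stay on that basis set. Going from B3LYP-D3(BJ)/def2-SVP to M06-2X/6-31G(d)//B3LYP-D3(BJ)/def2-SVP, in electronic energy in the gas phase, raises the barrier, counted from the reactant at its lowest located minimum, by 2.2 kcal/mol.

Two levels remain, and they share one basis set. I take them one at a time. Going from B3LYP-D3(BJ)/def2-SVP to ωB97M-V/def2-TZVP//B3LYP-D3(BJ)/def2-SVP, in electronic energy in the gas phase, raises the barrier, counted from the reactant at its lowest located minimum, by 4.1 kcal/mol. Going from B3LYP-D3(BJ)/def2-SVP to ωB97X-D/def2-TZVP//B3LYP-D3(BJ)/def2-SVP, in electronic energy in the gas phase, raises the barrier, counted from the reactant at its lowest located minimum, by 4.1 kcal/mol.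

I have all four shifts, so I turn to the barriers themselves, in the same order.

With the saddle point and the minima on both sides kept as optimised at B3LYP-D3(BJ)/def2-SVP, the barrier in electronic energy above the reactant at its lowest located minimum in the gas phase comes to 8.4 kcal/mol at B3LYP-D3(BJ)/def2-SVP, 8.4 kcal/mol at B3LYP-D3(BJ)/6-31G(d), 10.6 kcal/mol at M06-2X/6-31G(d), 12.5 kcal/mol at ωB97M-V/def2-TZVP and 12.5 kcal/mol at ωB97X-D/def2-TZVP.

Now the reaction energies, and I keep the order of levels. I begin with a reaction energy in electronic energy between the separate, relaxed molecules of the two sides at B3LYP-D3(BJ)/def2-SVP in the gas phase that comes to -28.4 kcal/mol. Beside it I write a reaction energy in electronic energy between the separate, relaxed molecules of the two sides at B3LYP-D3(BJ)/6-31G(d)//B3LYP-D3(BJ)/def2-SVP in the gas phase that comes to -28.3 kcal/mol. Next I note a reaction energy in electronic energy between the separate, relaxed molecules of the two sides at M06-2X/6-31G(d)//B3LYP-D3(BJ)/def2-SVP in the gas phase that comes to -29.1 kcal/mol. Then comes a reaction energy in electronic energy between the separate, relaxed molecules of the two sides at ωB97M-V/def2-TZVP//B3LYP-D3(BJ)/def2-SVP in the gas phase that comes to -28.3 kcal/mol. I close the list with a reaction energy in electronic energy between the separate, relaxed molecules of the two sides at ωB97X-D/def2-TZVP//B3LYP-D3(BJ)/def2-SVP in the gas phase that comes to -29.4 kcal/mol.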